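`F[C:5]([CH:1]=[CH2:9])=[CH2:8].FC(F)[CH:2]=[O:6]`

The question is this: when one diene meets four carbonyl compounds that differ only in the group on C2, which computed quantity changes along with the barrier?

The reacting atoms form a ring of six atoms at the transition state: the four diene carbons C8, C5, C1 and C9, and the two carbonyl atoms C2 and O6, as in the reaction drawn for the difluoromethyl member, `F[C:5]([CH:1]=[CH2:9])=[CH2:8].FC(F)[CH:2]=[O:6]>>FC(F)[C@H:2]1[CH2:9][CH:1]=[C:5](F)[CH2:8][O:6]1`. Every member starts from the diene `[CH2:9]=[CH:1][C:5](=[CH2:8])F`, which carries fluorine on C5. Two bonds form in every member: C9-C2 and C8-O6. In the drawn structures, C2-O6 drops to a single bond, C9-C1 and C5-C8 drop to single bonds, and C1-C5 rises to a double bond. The product of the difluoromethyl member is `F[C:5]1=[CH:1][CH2:9][C@H:2](C(F)F)[O:6][CH2:8]1`, a ring of six atoms with O6 in it and with the fluorine on the double bond C1-C5.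

What differs is the carbonyl compound, and only in the group on C2. That group stands directly on a reacting atom, outside the ring of six. The four compounds are `[O:6]=[CH:2]C(F)F` for the difluoromethyl member, `CC(=O)OC[CH:2]=[O:6]` for the acetoxymethyl member, `[O:6]=[CH:2]c1ccccc1Cl` for the 2-chlorophenyl member and `N#Cc1cccc([CH:2]=[O:6])c1` for the 3-cyanophenyl member. As drawn, they fall into two pairs. In the difluoromethyl and acetoxymethyl members, C2 is joined to an open-chain carbon, and that carbon bears two fluorine atoms in the one and the oxygen of an ester group in the other. In the 2-chlorophenyl and 3-cyanophenyl members, C2 is joined to a benzene ring. There the chlorine stands on the ring carbon next to the one joined to C2, and the cyano group stands with one ring carbon between it and that carbon.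

For the energies that follow, unless the sentence names something else, read every energy as electronic energy at ωB97M-V/def2-TZVP on geometries from B3LYP-D3(BJ)/def2-SVP in the gas phase and every barrier as measured from the separated molecules. The members are compared by their exo transition states, and the endo ones are left out. How high is the climb in each member? The lowest barrier in electronic energy above the separated molecules at ωB97M-V/def2-TZVP//B3LYP-D3(BJ)/def2-SVP in the gas phase in the series is 23.3 kcal/mol, for the difluoromethyl member. For the two phenyl members, the barrier in electronic energy above the separated molecules at ωB97M-V/def2-TZVP//B3LYP-D3(BJ)/def2-SVP in the gas phase for the 2-chlorophenyl member, 28.8 kcal/mol, and that for the 3-cyanophenyl member, 29.7 kcal/mol, are about the same. The remaining compound gives a 28.3 kcal/mol barrier in electronic energy above the separated molecules at ωB97M-V/def2-TZVP//B3LYP-D3(BJ)/def2-SVP in the gas phase for the acetoxymethyl member. Across the four, the calculation gives a range of 6.4 kcal/mol between the lowest and the highest value of the barrier in electronic energy above the separated molecules at ωB97M-V/def2-TZVP//B3LYP-D3(BJ)/def2-SVP in the gas phase in the series.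

The first quantity to ask about is the reaction energy, from the separate molecules to the new ring. In rising order of the reaction energy in electronic energy between the separate, relaxed molecules of the two sides at ωB97M-V/def2-TZVP//B3LYP-D3(BJ)/def2-SVP in the gas phase: the difluoromethyl member, -32.2 kcal/mol; the acetoxymethyl member, -26.6 kcal/mol; the 2-chlorophenyl member, -25.1 kcal/mol; the 3-cyanophenyl member, -24.0 kcal/mol. Does the reaction energy go along with the barrier here? Among the four members, in every pair that differs in both, the lower barrier in electronic energy above the separated molecules at ωB97M-V/def2-TZVP//B3LYP-D3(BJ)/def2-SVP in the gas phase goes with the lower reaction energy between the separate, relaxed molecules of the two sides.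

Bond orders are Wiberg bond orders in the IAO basis and charges are IAO charges, at B3LYP-D3(BJ)/def2-SVP. What charge does the carbonyl carbon hold at the transition state, the atom that bears the varied group? The two open-chain members carry 0.11 e on C2 at the transition state of the difluoromethyl member and 0.13 e on C2 at the transition state of the acetoxymethyl member. The two phenyl members carry 0.13 e on C2 at the transition state of the 2-chlorophenyl member and 0.13 e on C2 at the transition state of the 3-cyanophenyl member. Its neighbour O6 holds -0.43 e on O6 at the transition state of the difluoromethyl member and -0.44 e on O6 at the transition state of the acetoxymethyl member in the open-chain pair. In the phenyl pair, O6 holds -0.42 e on O6 at the transition state of the 2-chlorophenyl member and -0.42 e on O6 at the transition state of the 3-cyanophenyl member.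

How far has each new bond come? The transition state is central in all four members. For the open-chain members, C9-C2 has covered 46% of the way to its product bond order at the transition state of the difluoromethyl member, and C9-C2 has covered 50% of the way to its product bond order at the transition state of the acetoxymethyl member. For the phenyl members, C9-C2 has covered 45% of the way to its product bond order at the transition state of the 2-chlorophenyl member, and C9-C2 has covered 45% of the way to its product bond order at the transition state of the 3-cyanophenyl member. The other new bond is C8-O6. In rising order of the share of its change in bond order that C8-O6 has made at the transition state: the difluoromethyl member, 35%, and the acetoxymethyl member, 37%, about the same; the 3-cyanophenyl member, 43%, and the 2-chlorophenyl member, 44%, about the same. Setting the two new bonds against each other in the phenyl members, C9-C2 and C8-O6 are about equally far along at the transition state of the 2-chlorophenyl member, and at the transition state of the 3-cyanophenyl member, C9-C2 and C8-O6 are about equally far along. Does this share for C8-O6 go along with the barrier here? Among the four members, in every pair that differs in both, the lower barrier in electronic energy above the separated molecules at ωB97M-V/def2-TZVP//B3LYP-D3(BJ)/def2-SVP in the gas phase goes with the smaller share of its change in bond order that C8-O6 has made at the transition state; in one further pair the barrier differs though that share does not.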